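Take `C[Si:6](C)(C)[N:5](c1cc(F)cc(F)c1)[CH:4]=[O:3]>>C[Si:6](C)(C)[O:3]/[CH:4]=[N:5]/c1cc(F)cc(F)c1` and ask which bonds have to be made and broken. Si6-O3 forms and Si6-N5 breaks. What else can you read off the drawn structures? N5-C4 rises to a double bond and C4-O3 drops to a single bond. The silicon atom keeps its three methyl groups, and the difluorophenyl ring stays on N5. As drawn, from left to right, this step is a 1,3-shift of a silyl group from nitrogen to oxygen.

The saddle point and the minima on both sides were optimised at B3LYP-D3(BJ)/def2-SVP, and every other level you meet today is a single point on those geometries. What is open, then? How high is the barrier at each level? Which way does each level shift it, and by how much? Where do the two sides of the reaction lie relative to each other? The level is B3LYP-D3(BJ)/def2-SVP in the gas phase and the energies are given in electronic energy, unless something else is named; a barrier is counted from the reactant at its lowest located minimum.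

Take the shifts first, one level at a time. What does a new basis set alone do, with the functional kept? Set against B3LYP-D3(BJ)/def2-SVP, B3LYP-D3(BJ)/6-31G(d)//B3LYP-D3(BJ)/def2-SVP moves the barrier, counted from the reactant at its lowest located minimum, by 0.9 kcal/mol, which counts as about the same, both in electronic energy in the gas phase. Now return to the basis set of the geometry's own level and swap the functional: what then? Set against B3LYP-D3(BJ)/def2-SVP, ωB97X-D/def2-SVP//B3LYP-D3(BJ)/def2-SVP moves the barrier, counted from the reactant at its lowest located minimum, by 0.6 kcal/mol, which counts as about the same, both in electronic energy in the gas phase. Keep that functional and give it another basis set. Where does that leave you? Set against B3LYP-D3(BJ)/def2-SVP, ωB97X-D/6-311+G(d,p)//B3LYP-D3(BJ)/def2-SVP raises the barrier, counted from the reactant at its lowest located minimum, by 1.7 kcal/mol, both in electronic energy in the gas phase. And the final level, with a new functional and a new basis set at once? Set against B3LYP-D3(BJ)/def2-SVP, ωB97M-V/def2-TZVP//B3LYP-D3(BJ)/def2-SVP lowers the barrier, counted from the reactant at its lowest located minimum, by 1.6 kcal/mol, both in electronic energy in the gas phase.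

Now for the barriers themselves, in the same order. Your reference is a barrier in electronic energy above the reactant at its lowest located minimum at B3LYP-D3(BJ)/def2-SVP in the gas phase that comes to 19.8 kcal/mol. Next in line stands a barrier in electronic energy above the reactant at its lowest located minimum at B3LYP-D3(BJ)/6-31G(d)//B3LYP-D3(BJ)/def2-SVP in the gas phase that comes to 18.9 kcal/mol. Then you have a barrier in electronic energy above the reactant at its lowest located minimum at ωB97X-D/def2-SVP//B3LYP-D3(BJ)/def2-SVP in the gas phase that comes to 20.4 kcal/mol. The calculation continues with a barrier in electronic energy above the reactant at its lowest located minimum at ωB97X-D/6-311+G(d,p)//B3LYP-D3(BJ)/def2-SVP in the gas phase that comes to 21.4 kcal/mol. The list closes with a barrier in electronic energy above the reactant at its lowest located minimum at ωB97M-V/def2-TZVP//B3LYP-D3(BJ)/def2-SVP in the gas phase that comes to 18.2 kcal/mol.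

What about the two sides of the reaction? Here you start from a reaction energy of 1.5 kcal/mol in electronic energy between the separate, relaxed molecules of the two sides at B3LYP-D3(BJ)/def2-SVP in the gas phase. Next stands a reaction energy of 0.7 kcal/mol in electronic energy between the separate, relaxed molecules of the two sides at B3LYP-D3(BJ)/6-31G(d)//B3LYP-D3(BJ)/def2-SVP in the gas phase. After it comes a reaction energy of 2.6 kcal/mol in electronic energy between the separate, relaxed molecules of the two sides at ωB97X-D/def2-SVP//B3LYP-D3(BJ)/def2-SVP in the gas phase. Then you read a reaction energy of 2.9 kcal/mol in electronic energy between the separate, relaxed molecules of the two sides at ωB97X-D/6-311+G(d,p)//B3LYP-D3(BJ)/def2-SVP in the gas phase. The final entry is a reaction energy of -0.3 kcal/mol in electronic energy between the separate, relaxed molecules of the two sides at ωB97M-V/def2-TZVP//B3LYP-D3(BJ)/def2-SVP in the gas phase.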